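This case begins with the groups on the reacting atoms. In `C[C:7]#[N+:1][CH2-:3]`, C7 carries a methyl group and is triply bonded to N1, which bears the formal positive charge; N1 in turn is joined to C3, a methylene end with the formal negative charge. In `CCC[C:2](C)=[CH2:8]`, the double bond runs between C8, a methylene end, and C2, which carries a methyl group and a propyl group. The product side of the step is `CCC[C@@:2]1(C)[C:7](C)=[N:1][CH2:3][CH2:8]1`, a molecule with a five-membered ring. As drawn, from left to right, this step is a 1,3-dipolar cycloaddition of a nitrile ylide to an alkene.

Reading the labels across the arrow, two bonds form, C7-C2 and C3-C8, while C7-N1 drops to a double bond and C2-C8 drops to a single bond. The drawing pairs the two substituted carbons, C7 and C2, and the two methylene ends, C3 and C8. In the drawn product, C2 is a ring carbon that keeps its methyl and propyl groups, C7 keeps its methyl group, N1 stands between C7 and C3, and C3 and C8 are adjacent ring methylene groups.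

What the structures leave open is how the energy and the distances run between these two sides, and that takes a calculation. Throughout, energies are given in electronic energy at B3LYP-D3(BJ)/def2-SVP in the gas phase and a barrier is counted from the complex of the two partners, unless something else is named. Further, by bond order is meant the Wiberg bond order in the IAO basis.

The two pairs of atoms that must meet are C7 and C2, and C3 and C8. How far apart do they stand on the way up, and how strongly are they bonded there? 24% of the way along the stretch of the path in which the bonds change, the electronic energy at B3LYP-D3(BJ)/def2-SVP in the gas phase lies 9.6 kcal/mol above the complex of the two partners; C7-C2 measures 2.55 Å (bond order 0.12), C3-C8 measures 2.68 Å (0.13).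

Where does the transition state lie? The transition state lies at 37% of the stretch of the path in which the bonds change. How high does it stand? The calculation gives a 10.7 kcal/mol barrier in electronic energy above the complex of the two partners at B3LYP-D3(BJ)/def2-SVP in the gas phase. Beside it stands a 12.6 kcal/mol barrier in electronic energy above the complex of the two partners at ωB97M-V/def2-TZVP//B3LYP-D3(BJ)/def2-SVP in the gas phase. How far have the bond changes come at that point? Judged by how far the bond changes have come at the transition state, 24% on average (under 40% early, over 60% late), the transition state is early; the per cent of the stretch says where it lies on the way, which is another measure. The path has a single stage.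

Attention now returns to C7-C2 and C3-C8, the bonds of the new ring. What lengths and bond orders do they show towards the close of the stretch in which the bonds change? 96% of the way along the stretch of the path in which the bonds change, the electronic energy at B3LYP-D3(BJ)/def2-SVP in the gas phase lies 44.9 kcal/mol below the complex of the two partners; C7-C2 measures 1.79 Å (bond order 0.86), C3-C8 measures 1.65 Å (0.96). From the point at 96% of that stretch the energy has 19.3 kcal/mol yet to fall to the minimum at the product end of the path. For the whole step the calculation arrives at a -64.2 kcal/mol reaction energy in electronic energy between the minima at the two ends of the path at B3LYP-D3(BJ)/def2-SVP in the gas phase. B3LYP-D3(BJ)/def2-SVP puts this step's reaction energy too high: on the same geometries ωB97M-V/def2-TZVP gives -72.3 kcal/mol.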